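Question: which bonds does the step `C[C:3]#[N+:5][C-:8](C1CCCC1)[CH:7]=[CH2:6]>>C[C:3]1=[N:5][C:8](C2CCCC2)=[CH:7][CH2:6]1` make and unmake, and what stands at the reacting atoms? As drawn, from left to right, this step is a 1,5-electrocyclisation of a C-vinyl nitrile ylide.

C3-C6 has to be made: it is the one new bond on the product side, and no pair of atoms bonded in the reactant is parted. The multiple bonds are redrawn around it. C7-C6 drops to a single bond. C8-C7 rises to a double bond. The triple bond between C3 and N5 is drawn as a double bond in the product.

The reactant is an open chain with formal charges on neighbouring atoms: N5 bears the plus charge and C8 the minus charge. N5 stands between C3 and C8. C3 carries a methyl group. C8 carries a cyclopentyl group and is also bonded to C7, a carbon with one hydrogen, and the chain ends at C6, a terminal methylene carbon with two hydrogens. The two atoms that meet, C3 and C6, are the ends of this chain.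

The product carries no formal charge on any atom. It is a five-membered ring of four carbons and one nitrogen.

The two levels differ in how the energy is computed, not in the structures: the geometries are those of B3LYP-D3(BJ)/def2-SVP; reaction energies are differences between the reactant and the product, each at its lowest located minimum; the comparison is of electronic energies in the gas phase. From B3LYP-D3(BJ)/def2-SVP to ωB97M-V/def2-TZVP this step's reaction energy goes from -44.2 kcal/mol to -53.4 kcal/mol: a shift of -9.2 kcal/mol. Within the class, over 99 counted steps, the median shift is -8.9 kcal/mol and eight of ten fall between -9.8 kcal/mol and -7.5 kcal/mol; among those counted, this step lies inside that span. With a further step of this class in hand, take 8.9 kcal/mol off the value at B3LYP-D3(BJ)/def2-SVP, and the result estimates that step's reaction energy at ωB97M-V/def2-TZVP, with a margin of 1.4 kcal/mol (how far that span reaches from its median); the margin is on the shift between the two levels alone, not on how accurate either level is. On this step: -44.2 kcal/mol less 8.9 kcal/mol gives -53.1 kcal/mol; the calculation at ωB97M-V/def2-TZVP has -53.4 kcal/mol, 0.3 kcal/mol away, inside the margin.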